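`C[C@@:9]12CC[C@@H:1]([N:6]=[N:2]1)[N:4]=[N:5]2>>C[C:9]1=[N:2][N:6]=[CH:1]CC1.[N:4]#[N:5]`

`C[C@:9]12C[C@H](Sc3ccccc3)[C@H:1]([N:6]=[N:2]1)[N:4]=[N:5]2>>C[C:9]1=[N:2][N:6]=[CH:1][C@@H](Sc2ccccc2)C1.[N:4]#[N:5]`

The two reactions drawn here belong to one class: read from left to right, each is a retro-Diels-Alder loss of dinitrogen from the bridged adduct of an azine and an alkene or allene.

What stays the same in both reactions is the bicyclic core. Two bridgehead carbons, C9 and C1, are linked by three bridges: a pair of nitrogens N2 and N6 joined by a double bond, a pair of nitrogens N5 and N4 joined by a double bond, and a chain of two carbons. Any two of these bridges close a six-membered ring. C9 carries a methyl group and C1 carries a hydrogen atom. In the hydrogen member and the phenylthio member alike, two bonds break, C9-N5 and N4-C1, and no bond forms between atoms that were apart. C9-N2 rises to a double bond, and C1-N6 rises to a double bond. N6-N2 drops to a single bond, and N5-N4 rises to a triple bond.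

The one change lies in the carbon bridge. In the hydrogen member both bridge carbons are methylene groups. In the phenylthio member the bridge carbon bonded to C1 carries a phenylthio group through its sulfur atom in place of one hydrogen, while the bridge carbon bonded to C9 remains a methylene group. The group therefore stands next to the reacting atom C1, with the sulfur two bonds from it. Each reaction gives dinitrogen and a dihydropyridazine, a six-membered ring of four carbons and two nitrogens. The methyl group remains on C9, and in the phenylthio member the group remains on the ring carbon next to C1.

Every barrier below is an electronic energy at B3LYP-D3(BJ)/def2-SVP; the two barriers have the same kind of zero: the reactant at its lowest located minimum; which barrier is the lower is said only for gaps over 1.0 kcal/mol; the energies in both media rest on the geometries optimised in the gas phase. In the gas phase the barrier is 9.8 kcal/mol for the hydrogen member and 8.4 kcal/mol for the phenylthio member; the gap is 1.4 kcal/mol, and the lower barrier is the phenylthio member's. In a conductor-like polarizable continuum model of acetonitrile one finds a barrier of 9.8 kcal/mol for the hydrogen member and of 8.4 kcal/mol for the phenylthio member; the phenylthio member's is the lower by 1.4 kcal/mol. Set against the gas phase, the conductor-like model of acetonitrile moves the hydrogen member's barrier by 0.0 kcal/mol and the phenylthio member's by 0.0 kcal/mol; the gap, the phenylthio member's barrier less the hydrogen member's, stays at -1.4 kcal/mol: unchanged to the tenth. Among 416 counted pairs that 385 reactions of the class form, the same change of medium moves a barrier by 1.7 kcal/mol in the median and a pair's gap by 0.1 kcal/mol, sizes without sign; eight of ten gaps move by 0.3 kcal/mol or less; taken over the 71 pairs whose gap is called in the gas phase: the same order in the conductor-like model of acetonitrile in 44, the other order in none, too close to call in 27; the class's count takes in this pair too. As for a further pair of this class, the gap in the gas phase stands for the gap in the conductor-like model of acetonitrile, give or take 0.3 kcal/mol in eight cases of ten; against a gap's 0.1 kcal/mol, a barrier's own median move is 1.7 kcal/mol: twice as much or more; how true the continuum model is lies outside these numbers. The gap of this pair moves by 0.0 kcal/mol, which lies within the 0.3 kcal/mol that covers eight cases of ten; the pair's order holds: the phenylthio member has the lower barrier in the gas phase and in the conductor-like model of acetonitrile.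

How often such an estimate holds was counted on some computed cases of the class; for further cases it may hold less often.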